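As drawn, the dienophile `[CH2:3]=[C:2](C)C=O` bears a methyl group and a formyl group on C2, while its other alkene carbon, C3, is a bare methylene end. The diene is `[CH2:1]=[CH:5]/[CH:4]=[CH:7]/OC` in the methoxy member and `[CH2:1]=[CH:5]/[CH:4]=[CH:7]/C` in the methyl member, and the two dienes differ in the group on C7 and in nothing else. The reaction of the methoxy member, with labels on the reacting atoms, is `CO/[CH:7]=[CH:4]/[CH:5]=[CH2:1].C[C:2](C=O)=[CH2:3]>>CO[C@H:7]1[CH:4]=[CH:5][CH2:1][C@:2](C)(C=O)[CH2:3]1`. Two bonds form, C1-C2 and C7-C3, and they close a six-membered ring in the drawn product. Within that ring C5-C4 rises to a double bond, and C1-C5, C4-C7 and C2-C3 each drop to a single bond. The varied group sits directly on C7, an atom that gains a bond, and the new partner of C7 is C3, which carries no substituent.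

The forecaster reasoned that a lone-pair donor on C7 would raise the occupied frontier orbital of the diene. The forecaster thought that both forming bonds would benefit from that donation. The forecaster judged that a methyl group would be a weak donor with a smaller lift of that orbital. The forecaster assumed that the electronic effect would decide the comparison. The forecaster concluded that the methoxy member would have the lower barrier, and that a clear gap would separate it from the methyl member.

The level is ωB97M-V/def2-TZVP//B3LYP-D3(BJ)/def2-SVP in the gas phase, the energies are given in electronic energy and a barrier is counted from the separated molecules, unless something else is named. The blind forecast that the methoxy member would have the lower barrier does not hold: the barrier in electronic energy above the separated molecules at ωB97M-V/def2-TZVP//B3LYP-D3(BJ)/def2-SVP in the gas phase for the methoxy member, 21.7 kcal/mol, is higher than that for the methyl member, 20.2 kcal/mol. As to the size of the gap, the blind forecast of 4.0 kcal/mol for the gap by which the methoxy member would lie below the other, both barriers taken in electronic energy above the separated molecules at ωB97M-V/def2-TZVP//B3LYP-D3(BJ)/def2-SVP in the gas phase, came out 5.5 kcal/mol too large. Written as a single difference, the barrier in electronic energy above the separated molecules at ωB97M-V/def2-TZVP//B3LYP-D3(BJ)/def2-SVP in the gas phase of the methoxy member lies 1.5 kcal/mol above that of the methyl member.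

What do the two transition states look like? In what follows, the charges are IAO charges and the bond orders are of Wiberg's kind, in the IAO basis, at B3LYP-D3(BJ)/def2-SVP. C7 carries the change. The next bond to ask about is C7-C3, set against C1-C2. At the transition state of the methoxy member, C1-C2 is less advanced than C7-C3. Turning to the methyl member, C7-C3 is further along than C1-C2 at the transition state of the methyl member. On the evenness of the two forming bonds, the synchronicity at the transition state of the methyl member, 0.70, is smaller than that at the transition state of the methoxy member, 0.77. At the atom that carries the varied group, the charge on C7 at the transition state of the methoxy member, 0.11 e, is more positive than that at the transition state of the methyl member, -0.08 e. At C3, the partner of C7 in the new bond, the calculation has -0.27 e on C3 at the transition state of the methoxy member and -0.25 e on C3 at the transition state of the methyl member. For the remaining measures, the two members are about the same in the mean share of their change in bond order that the two forming bonds have made, the charge on C1 and the charge on C2, all at the transition state. Along the path, the transition state is early in both members.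

The step ends in the ring as drawn, and for that end point the reaction energy in electronic energy between the separate, relaxed molecules of the two sides at ωB97M-V/def2-TZVP//B3LYP-D3(BJ)/def2-SVP in the gas phase for the methyl member, -41.6 kcal/mol, is lower than that for the methoxy member, -38.1 kcal/mol. The geometries carry barriers of their own, and there the barrier in electronic energy above the separated molecules at B3LYP-D3(BJ)/def2-SVP in the gas phase for the methoxy member, 15.1 kcal/mol, is higher than that for the methyl member, 13.5 kcal/mol.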